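The question is how high the barrier is, level by level, for the step that takes the ketone `C=[C:9](C)[CH:4](C)[C:2](C)=[O:5]` and water `[OH2:8]` to the diol `C=C(C)C(C)(O)C(C)O`.

At the saddle point the bonds change in a ring of six atoms, which runs C2, O5, H8, O8, C4, C9 and back to C2. In the ketone, C2 carries the carbonyl oxygen O5 and a methyl group. Its neighbour C4 carries a second methyl group and the alkene carbon C9. Water brings O8 and H8. Three bonds form in this step: C2-C9, C4-O8 and O5-H8. Two bonds break: C4-C9 and O8-H8. C2-O5 drops to a single bond. The alkenyl group thus ends on C2, the oxygen of the water ends on C4, and H8 ends on O5, so each of these two carbons bears a hydroxyl group in the product.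

The saddle point and the minima on both sides were optimised at B3LYP-D3(BJ)/def2-SVP in gas phase. Every other level here is a single-point energy on those geometries. How high is the barrier at the geometry's own level? What does each other level give for this saddle point, and how far does each of those numbers lie from the first?

Energies are given in electronic energy at B3LYP-D3(BJ)/def2-SVP in the gas phase, unless something else is named, and a barrier is counted from the separated molecules. For this step the calculation arrives at a barrier of 59.1 kcal/mol in electronic energy above the separated molecules at B3LYP-D3(BJ)/def2-SVP in the gas phase.

The next level to ask about has the same basis set, with the dispersion term left out. It gives a barrier of 63.0 kcal/mol in electronic energy above the separated molecules at B3LYP/def2-SVP//B3LYP-D3(BJ)/def2-SVP in the gas phase.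

Two further levels remain, each with another functional and another basis set than the pair before. The first of them yields a barrier of 65.2 kcal/mol in electronic energy above the separated molecules at M06-2X/def2-TZVP//B3LYP-D3(BJ)/def2-SVP in the gas phase. The remaining one brings a barrier of 65.1 kcal/mol in electronic energy above the separated molecules at ωB97M-V/def2-TZVP//B3LYP-D3(BJ)/def2-SVP in the gas phase.

Now the shifts against the geometry's own level, in the same order of levels. The dispersion term comes first: at B3LYP-D3(BJ)/def2-SVP, in electronic energy, the D3(BJ) dispersion term lowers the barrier, counted from the separated molecules, by 3.9 kcal/mol. For the next level, set against B3LYP-D3(BJ)/def2-SVP, M06-2X/def2-TZVP//B3LYP-D3(BJ)/def2-SVP raises the barrier, counted from the separated molecules, by 6.1 kcal/mol, both in electronic energy in the gas phase. For the remaining level, set against B3LYP-D3(BJ)/def2-SVP, ωB97M-V/def2-TZVP//B3LYP-D3(BJ)/def2-SVP raises the barrier, counted from the separated molecules, by 6.0 kcal/mol, both in electronic energy in the gas phase.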